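How large is the correction on this step's reaction energy, and which way does it run?

Look first at what sits on the reacting atoms. On the left stand two molecules, `CC(=O)[N-:4][N+:3](C)=[CH2:8]` and `COC(=O)[CH:9]=[CH2:6]`; on the right stands one, `COC(=O)[C@@H:9]1[N:4](C(C)=O)[N:3](C)[CH2:8][CH2:6]1`. In the molecule with two nitrogens, N4 carries an acetyl group and the formal negative charge. Its neighbour N3 carries a methyl group and the formal positive charge, and C8 is a methylene end, double-bonded to N3. In the other molecule, C9 carries a methoxycarbonyl group and one hydrogen, and C6 is a methylene end, double-bonded to C9.

The step drawn here, read from left to right, is a 1,3-dipolar cycloaddition of an azomethine imine to an alkene.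

Two bonds form. C8-C6 is a new bond between the two methylene ends, and N4-C9 is a new bond between the acetyl-bearing nitrogen and the carbon that bears the methoxycarbonyl group. C8-N3 drops to a single bond, and C6-C9 drops to a single bond. The product has a five-membered ring, made of N4, N3, C8, C6 and C9. Neither nitrogen carries a formal charge on the product side. C9 is a stereocentre there, drawn with one configuration.

Energies, geometries and harmonic frequencies alike come from B3LYP-D3(BJ)/def2-SVP, gas phase; for both reaction energies the reactant side's energy is taken off the product side's: a difference between the separate, relaxed molecules of the two sides; throughout this class two molecules become one.

The electronic reaction energy of this step, -47.7 kcal/mol, becomes -43.1 kcal/mol with zero-point energy: the correction amounts to +4.6 kcal/mol.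

Every vibration keeps some energy even at absolute zero, its zero-point energy; two molecules end as one, so free motion has turned into further vibrations, and the product side holds more zero-point energy.

Class aside, over 22,029 computed steps in which two molecules become one, none larger than 28 non-hydrogen atoms, the median correction is +4.5 kcal/mol, four in five from +3.4 kcal/mol to +5.6 kcal/mol; without a class to go by, the estimate is the electronic reaction energy plus 4.5 kcal/mol, give or take 1.1 kcal/mol. That margin comes from the classes counted, most of them cycloadditions, and holds less often outside them.

Among 238 counted steps of this class the median correction is +4.7 kcal/mol; +4.3 kcal/mol to +5.1 kcal/mol holds four in five; the step told here stands inside that range.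

The reaction energy with zero-point energy of a further step of this class is estimated by its electronic reaction energy plus 4.7 kcal/mol, the margin being 0.4 kcal/mol (how far that range reaches from its median); both margins are on the correction between the two kinds of energy, neither on the level's own error.

Worked on this step, the rule by the count of molecules gives -43.2 kcal/mol; computed: -43.1 kcal/mol; 0.1 kcal/mol apart, inside the count's margin of 1.1 kcal/mol.

The class's rule yields -47.7 kcal/mol plus 4.7 kcal/mol, that is -43.0 kcal/mol, and leaves 0.1 kcal/mol to the computed -43.1 kcal/mol: inside the class's margin of 0.4 kcal/mol; on this step neither rule is the closer.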